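Start with the drawing, and ask what sits on the reacting atoms: `C=CC[N+:5](=[CH2:2])[O-:6].Br[C:8]#[CH:3]>>C=CC[N:5]1[CH2:2][CH:3]=[C:8](Br)[O:6]1`. The step drawn here, read from left to right, is a 1,3-dipolar cycloaddition of a nitrone to an alkyne. What do you see on the nitrone `C=CC[N+:5](=[CH2:2])[O-:6]`? C2 is a methylene end, doubly bonded to N5. N5 carries the formal positive charge and an allyl group, and O6, bonded to N5, carries the formal negative charge. And on the alkyne `Br[C:8]#[CH:3]`? Its two ends differ: C8 bears the bromine, C3 a hydrogen. Which bonds form? C2-C3 is one new bond, and O6-C8 is the other. C2-N5 drops to a single bond, and C3-C8 drops to a double bond. The formal charges are gone in `C=CC[N:5]1[CH2:2][CH:3]=[C:8](Br)[O:6]1`, whose ring holds five atoms: N5, C2, C3, C8 and O6. Every barrier here is an electronic energy at B3LYP-D3(BJ)/def2-SVP; the zero of every barrier is the separated molecules; the geometries are those optimised in the gas phase, and a solvent model enters by single-point energies on them. The barrier of this step is 7.1 kcal/mol in the gas phase, 9.5 kcal/mol in a conductor-like polarizable continuum model of acetonitrile: a change of +2.4 kcal/mol. Looking at all 473 counted steps of this class, the shift of the barrier has +3.8 kcal/mol as its median and +2.3 kcal/mol to +5.1 kcal/mol as the span of eight in ten; this step, itself counted, lies within that span. Where a further step of this class comes in, its barrier in the gas phase plus 3.8 kcal/mol stands for the one in the conductor-like model of acetonitrile, plus or minus 1.5 kcal/mol, the farthest that the span runs from its median; the margin is as wide as the shift scatters in the class and says nothing of a model's accuracy. This step's barrier by the rule is 7.1 kcal/mol plus 3.8 kcal/mol, which is 10.9 kcal/mol; the calculation in the conductor-like model of acetonitrile gives 9.5 kcal/mol; the gap, 1.4 kcal/mol, lies inside the margin; without the 3.8 kcal/mol of the rule the gap is 2.4 kcal/mol.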